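I start with what is drawn. The reactant is `CC(=O)[CH:5](C)[C:4]1=[N:7][CH2:1]1`. It has a ring of three atoms: C4, N7 and C1. C4 is doubly bonded to N7. C1 is the methylene corner, joined to both N7 and C4. Outside the ring, C4 carries C5. C5 is a tertiary carbon with a methyl group and an acetyl group on it.

Now the product, `CC(=O)[CH:5](C)[CH2:1][N+:7]#[C-:4]`. N7 is triply bonded to C4, and C4 is terminal, with a formal negative charge against the positive one on N7. C1 still holds N7. C1 now also holds C5. So I can list the changes. C5-C1 forms. C5-C4 breaks. C1-C4 breaks. C4 ends up bonded to N7 alone. The reacting carbons C5, C4 and C1 make a ring of three atoms at the transition state.

What would one expect from the structures alone? The forecaster reasoned that the ring bond between C1 and C4 should be the weak one and would give way before anything else. It reasoned that C5 should stay on C4 until C1 could accept it, since the forecaster thought an ordinary single bond would have no cause to stretch by itself. The forecaster pictured one saddle point but a path that would run in two stages, ring opening and then the shift of C5. The forecaster judged that such a transition state should sit centrally along the way. For the cost, it reasoned that cleaving a carbon-carbon bond would be only partly repaid by the tightening bond to nitrogen, and the barrier was guessed accordingly.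

Now I walk the path. I need conventions before any number. For the energies, the level is B3LYP-D3(BJ)/def2-SVP in the gas phase and the energies are given in electronic energy, unless something else is named; a barrier is counted from the minimum at the reactant end of the path. For the bonds, the charges are IAO charges and the bond orders are of Wiberg's kind, in the IAO basis.

I begin at the reactant end of the stretch and look at the three carbon-carbon contacts. In the calculation, at 1% of the stretch of the path in which the bonds change the electronic energy at B3LYP-D3(BJ)/def2-SVP in the gas phase is 54.9 kcal/mol above the minimum at the reactant end of the path, with C5-C1 at 2.34 Å (bond order 0.04), C5-C4 at 1.54 Å (0.95), C1-C4 at 1.55 Å (0.88).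

Where does the saddle point come? The computed path answers that the transition state comes at 36% of the stretch of the path in which the bonds change. On its position, the blind forecast that the transition state would be central does not hold: judged by how far the bond changes have come, the transition state is early.

How high is the top? The climb comes out as a barrier of 76.3 kcal/mol in electronic energy above the minimum at the reactant end of the path at B3LYP-D3(BJ)/def2-SVP in the gas phase. Beside it stands the second level, with a barrier of 73.4 kcal/mol in electronic energy above the minimum at the reactant end of the path at ωB97M-V/def2-TZVP//B3LYP-D3(BJ)/def2-SVP in the gas phase. Concerning that height, the blind forecast of 39.0 kcal/mol for the barrier in electronic energy above the minimum at the reactant end of the path at B3LYP-D3(BJ)/def2-SVP in the gas phase was 37.3 kcal/mol too low.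

Next I ask where each bond passes its midpoint. For the migrating group's old bond, C5-C4 is half changed at 39% of the stretch of the path in which the bonds change. For the ring bond, C1-C4 is half changed at 46% of that stretch. For the new bond, C5-C1 is half changed at 50% of that stretch. As to the sequence, the blind forecast that C1-C4 would change before C5-C4 along the path is one that the numbers lean against: they put C5-C4 ahead, though not by enough on every measure for a firm call.

I move on past the saddle point. What to look at now is how C5 stands between its old partner and its new one, and what is left of the ring bond. The optimised path shows that at 74% of the stretch of the path in which the bonds change the electronic energy at B3LYP-D3(BJ)/def2-SVP in the gas phase is 51.3 kcal/mol above the minimum at the reactant end of the path, with C5-C1 at 1.80 Å (bond order 0.81), C5-C4 at 2.20 Å (0.11), C1-C4 at 1.88 Å (0.28).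

One question remains, the form of the path as a whole. The blind forecast that the path would run in two stages does not hold: the path has a single stage.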